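`C[N:1]([SiH3:2])[C:3](OC1CCC1)=[O:7]`

The question is which bonds change, and between which labelled atoms, in the reaction below. Read from the structures as drawn, a methyl group and a silyl group sit on N1, and next to N1 stands the carbonyl carbon C3, which bears O7 and a cyclobutyloxy group: `C[N:1]([SiH3:2])[C:3](OC1CCC1)=[O:7]>>C/[N:1]=[C:3](\OC1CCC1)[O:7][SiH3:2]`. As drawn, from left to right, this step is a 1,3-shift of a silyl group from nitrogen to oxygen.

The reactant, `C[N:1]([SiH3:2])[C:3](=[O:7])OC1CCC1`, is a carbamate. N1 has three neighbours, all joined to it by single bonds: the methyl carbon, Si2 and C3. It bears no hydrogen. Si2 carries three hydrogens, and N1 is its only other neighbour. C3 also has three neighbours: N1, O7 and the oxygen of the cyclobutyloxy group. O7 is a terminal oxygen, joined by a double bond to C3 alone. The cyclobutyl ring has four carbons and is linked to C3 through that unlabelled oxygen.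

At the silicon, Si2-N1 breaks and Si2-O7 forms. Between the two heteroatoms, N1-C3 rises to a double bond and C3-O7 drops to a single bond. The methyl group stays on N1 and the cyclobutyloxy group stays on C3, and the bonds that hold them are absent from the list of bonds that change. What is new in the product, `C/[N:1]=[C:3](/[O:7][SiH3:2])OC1CCC1`, is its carbon-nitrogen double bond and its silicon-oxygen bond: N1 now bears only the methyl group and C3, and O7 now bears Si2 as well as C3.

B3LYP-D3(BJ)/def2-SVP, gas phase, for energies, geometries and harmonic frequencies alike; in this class one molecule passes through the saddle point, and both barriers count from the reactant at its lowest located minimum. Vibrations keep half a quantum each even at absolute zero: the zero-point energy; its change on the way to the saddle point goes into the barrier. This reaction's barrier: 19.8 kcal/mol in electronic energy, 19.4 kcal/mol with zero-point energy; the correction is -0.4 kcal/mol. 104 reactions counted for the class: a median correction of -0.5 kcal/mol, four in five between -0.8 kcal/mol and -0.3 kcal/mol. Among these reactions a correction of -0.5 kcal/mol brought the electronic barrier to the one with zero-point energy, within a margin of 0.3 kcal/mol, in at least four cases in five. What the median correction gives here, 19.3 kcal/mol, misses the computed 19.4 kcal/mol by 0.1 kcal/mol: inside the margin.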